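The step is drawn as `COc1cccc([N:9]=[N+:4]=[N-:8])c1.C[C:2]#[C:6]Br>>COc1cccc(-[n:9]2[n:4][n:8][c:6](Br)[c:2]2C)c1`. N9 of the azide carries an aryl ring with a methoxy group in the meta position, C2 of the alkyne carries a methyl group, and C6 carries a bromine atom. N8, the terminal nitrogen of the azide, has no substituent. Two bonds form, N9-C2 and N8-C6. The product holds a new five-membered ring. The step drawn here, read from left to right, is a 1,3-dipolar cycloaddition of an azide to an alkyne.

The forecaster reasoned that the meta oxygen could not pass its lone pair into the azide, so that this azide should react close to a plain aryl azide. It expected the bromine to lower the empty orbital of the alkyne and help the addition. The methyl group should act as a mild donor and slightly raise the filled orbital. An internal alkyne should react more slowly than a terminal one, and the forecaster judged that this would add slightly to the barrier. The forecaster reasoned that two new bonds gained at the expense of two pi bonds should make the step strongly exothermic. It thought that the bromine, the methyl group and the aryl ring would leave this energy release nearly unchanged.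

Unless something else is named, an energy here is an electronic energy at ωB97M-V/def2-TZVP on geometries from B3LYP-D3(BJ)/def2-SVP in the gas phase, and a barrier is counted from the separated molecules. The calculation finds a 21.4 kcal/mol barrier in electronic energy above the separated molecules at ωB97M-V/def2-TZVP//B3LYP-D3(BJ)/def2-SVP in the gas phase. The blind forecast of 25.0 kcal/mol for the barrier in electronic energy above the separated molecules at ωB97M-V/def2-TZVP//B3LYP-D3(BJ)/def2-SVP in the gas phase came out 3.6 kcal/mol too high.

Each further kind of energy starts from this electronic barrier. With zero-point energy included, the step has a 22.1 kcal/mol barrier in electronic energy with zero-point energy above the separated molecules at ωB97M-V/def2-TZVP//B3LYP-D3(BJ)/def2-SVP in the gas phase. The enthalpy of activation is the enthalpy of the saddle point minus that of the separated molecules, with vibrational zero-point and thermal energy added to the electronic energy. The enthalpy counterpart comes out as a 21.7 kcal/mol barrier in enthalpy above the separated molecules at ωB97M-V/def2-TZVP//B3LYP-D3(BJ)/def2-SVP in the gas phase. The harmonic treatment of free energy gives a 33.4 kcal/mol barrier in free energy (harmonic, 1 atm) above the separated molecules at ωB97M-V/def2-TZVP//B3LYP-D3(BJ)/def2-SVP in the gas phase. The treatment of low modes after Grimme brings a 34.6 kcal/mol barrier in free energy (low modes after Grimme, 1 atm) above the separated molecules at ωB97M-V/def2-TZVP//B3LYP-D3(BJ)/def2-SVP in the gas phase. Changing the standard state in the harmonic treatment gives a 31.6 kcal/mol barrier in free energy (harmonic, 1 M) above the separated molecules at ωB97M-V/def2-TZVP//B3LYP-D3(BJ)/def2-SVP in the gas phase. With low modes after Grimme, the same change of standard state gives a 32.7 kcal/mol barrier in free energy (low modes after Grimme, 1 M) above the separated molecules at ωB97M-V/def2-TZVP//B3LYP-D3(BJ)/def2-SVP in the gas phase.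

The path ends with a reaction energy in electronic energy between the minima at the two ends of the path at B3LYP-D3(BJ)/def2-SVP in the gas phase that comes to -65.4 kcal/mol. The calculation also yields a reaction energy in electronic energy between the minima at the two ends of the path at ωB97M-V/def2-TZVP//B3LYP-D3(BJ)/def2-SVP in the gas phase that comes to -68.7 kcal/mol. Next comes a reaction energy in electronic energy between the separate, relaxed molecules of the two sides at ωB97M-V/def2-TZVP//B3LYP-D3(BJ)/def2-SVP in the gas phase that comes to -74.7 kcal/mol. The blind forecast of -60.0 kcal/mol for the reaction energy in electronic energy between the separate, relaxed molecules of the two sides at ωB97M-V/def2-TZVP//B3LYP-D3(BJ)/def2-SVP in the gas phase came out 14.7 kcal/mol too high.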